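The reactant `CC(C)[C@@H:4]([CH2:9][CH:5]=[CH2:2])[CH:1]=[CH2:7]` is a chain of six reacting carbons with two terminal vinyl units. C4 is the stereocentre: it carries an isopropyl group, the vinyl group C1-C7 and the methylene C9, which in turn leads to the second alkene, C5-C2. The two alkene ends C2 and C7 are both unsubstituted methylene carbons, and the only branching next to the reacting atoms is the isopropyl group on C4. Reading on to the product `CC(C)/[CH:4]=[CH:1]/[CH2:7][CH2:2][CH:5]=[CH2:9]`, one bond forms and one breaks. C2-C7 forms between the two alkene termini. C9-C4 breaks at the stereocentre. The double bonds move along: C4-C1 rises to a double bond and C5-C9 rises to a double bond, while C1-C7 drops to a single bond and C2-C5 drops to a single bond. The isopropyl group thereby ends on an alkene carbon of an internal double bond, and the stereocentre is gone. At the saddle point the reacting atoms form a ring of six atoms, and its shape is a boat.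

The geometries of the saddle point and of the minima on both sides were optimised at B3LYP-D3(BJ)/def2-SVP; every other level enters as a single point on those geometries. How high is the barrier of this step, and how does the number differ from one level to another? For the convention of the energies, the level is B3LYP-D3(BJ)/def2-SVP in the gas phase and the energies are given in electronic energy, unless something else is named; a barrier is counted from the reactant at its lowest located minimum. Computed in this way, on the geometries optimised at B3LYP-D3(BJ)/def2-SVP, the saddle point's and those of the minima on both sides, the barrier in electronic energy above the reactant at its lowest located minimum in the gas phase comes to 38.9 kcal/mol at B3LYP-D3(BJ)/def2-SVP, 40.4 kcal/mol at B3LYP/def2-SVP, 45.0 kcal/mol at M06-2X/6-31G(d), 44.4 kcal/mol at M06-2X/def2-TZVP, 47.6 kcal/mol at ωB97M-V/def2-SVP and 46.7 kcal/mol at ωB97X-D/6-311+G(d,p).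

What does the step release or cost between reactant and product? The geometry's own level yields a reaction energy of -2.6 kcal/mol in electronic energy between the separate, relaxed molecules of the two sides at B3LYP-D3(BJ)/def2-SVP in the gas phase. With the dispersion term left out, the result is a reaction energy of -5.6 kcal/mol in electronic energy between the separate, relaxed molecules of the two sides at B3LYP/def2-SVP//B3LYP-D3(BJ)/def2-SVP in the gas phase. Next come a reaction energy of -1.8 kcal/mol in electronic energy between the separate, relaxed molecules of the two sides at M06-2X/6-31G(d)//B3LYP-D3(BJ)/def2-SVP in the gas phase and a reaction energy of -1.9 kcal/mol in electronic energy between the separate, relaxed molecules of the two sides at M06-2X/def2-TZVP//B3LYP-D3(BJ)/def2-SVP in the gas phase. The remaining two levels give a reaction energy of -2.0 kcal/mol in electronic energy between the separate, relaxed molecules of the two sides at ωB97M-V/def2-SVP//B3LYP-D3(BJ)/def2-SVP in the gas phase and a reaction energy of -1.9 kcal/mol in electronic energy between the separate, relaxed molecules of the two sides at ωB97X-D/6-311+G(d,p)//B3LYP-D3(BJ)/def2-SVP in the gas phase.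

The shifts of the barrier against the geometry's own level come in the same order of levels. As for the dispersion term, at B3LYP-D3(BJ)/def2-SVP, in electronic energy, the D3(BJ) dispersion term lowers the barrier, counted from the reactant at its lowest located minimum, by 1.5 kcal/mol. In electronic energy in the gas phase, the change from B3LYP-D3(BJ)/def2-SVP to M06-2X/6-31G(d)//B3LYP-D3(BJ)/def2-SVP raises the barrier, counted from the reactant at its lowest located minimum, by 6.1 kcal/mol. In electronic energy in the gas phase, the change from B3LYP-D3(BJ)/def2-SVP to M06-2X/def2-TZVP//B3LYP-D3(BJ)/def2-SVP raises the barrier, counted from the reactant at its lowest located minimum, by 5.6 kcal/mol. In electronic energy in the gas phase, the change from B3LYP-D3(BJ)/def2-SVP to ωB97M-V/def2-SVP//B3LYP-D3(BJ)/def2-SVP raises the barrier, counted from the reactant at its lowest located minimum, by 8.7 kcal/mol. In electronic energy in the gas phase, the change from B3LYP-D3(BJ)/def2-SVP to ωB97X-D/6-311+G(d,p)//B3LYP-D3(BJ)/def2-SVP raises the barrier, counted from the reactant at its lowest located minimum, by 7.9 kcal/mol.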